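How high is the barrier of this step, and where do the two protons sit at its transition state?

Let us begin with what the forecaster had. It saw the structures and the bonds that change, and it saw no computed number. Here is the step it was shown: `C[C@@H](CNC(=O)C1=CC(C)(C)NC1(C)C)[N@H+:1](Cc1cccs1)[C@@](C)(Oc1ccccc1)[O-:3].[nH:4]1[c:7](cccc1)=[O:10]>>C1(C(NC[C@H](C)[N:1]([C@@](Oc2ccccc2)([OH:3])C)Cc2sccc2)=O)C(NC(C)(C)C=1)(C)C.c1c[n:4][c:7]([OH:10])cc1`. What happens here is a proton relay through 2-pyridone which converts a zwitterionic tetrahedral adduct into the neutral form.

Read the left side with care. N1 bears H1 and a positive charge, O3 bears a negative charge, and both sit on the same carbon, which also carries a methyl group and a phenoxy group. In the pyridone, N4 bears H4 and C7 carries O10 as a carbonyl oxygen. On the right side, O3 bears the former H4 and O10 bears the former H1. Two bonds form, O3-H4 and H1-O10, and two break, N1-H1 and N4-H4.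

The forecaster reasoned that the pyridone would work as a shuttle for both protons. It thought the adjacent charges would make the reactant very high in energy in the gas phase. It judged the alkoxide a strong base and the ammonium a fairly strong acid. It concluded that the step should be strongly downhill even after paying for the pyridine tautomer, which it mistook for the less favoured form, though in the gas phase the free hydroxypyridine is slightly more stable than the pyridone. It expected short contacts from the pyridone to be in place in the reactant. The barrier should then cost mainly the compression of the ring and the motion of the protons, the forecaster reasoned.

For the two lengths, the forecaster reasoned that the alkoxide pull on H4 would be the driving event. It expected that pull to stretch N4-H4 strongly in the reactant. It expected H4 to sit at the transition state between N4 and O3, slightly closer to N4.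

Now for the calculation. One convention comes first: the measure is gas-phase electronic energy, from the path's first minimum; at the start of the path the molecules form a single complex. OrbMol v2 (a neural network potential) yielded both geometries and energies.

The step comes with a reaction energy that comes to -2.0 kcal/mol between the path's two minima, where the products lie together as one complex. At this level, and between these minima, the step is less downhill than the forecaster expected. The reactants then face a 5.7 kcal/mol barrier, and the blind guess of 3.0 kcal/mol for the barrier was 2.7 kcal/mol too low. Only one starting conformer and arrangement of the partners was followed.

Take H1, bonded to N1 in the reactant and to O10 in the product. The nitrogen side has an N1-H1 separation of 1.04 Å at the path's start, then N1-H1 measuring 1.12 Å at the saddle. The oxygen side has H1-O10 of length 1.45 Å at the saddle, set against H1-O10 measuring 0.99 Å in the path's last minimum.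

To see how far these bonds have changed, we need one more convention: Wiberg bond orders stem from GFN2-xTB. For H1 there is a bond order of 0.66 for N1-H1 in the transition structure beside a bond order of 0.22 for H1-O10. The pyridone ring shows a bond order of 1.37 for O10-C7.

That brings us to H4, bonded to N4 in the reactant and to O3 in the product. Its two bonds show a bond order of 0.35 for N4-H4 at the saddle beside a bond order of 0.51 for O3-H4. In terms of distance, the pyridone has N4-H4 measuring 1.04 Å in the path's first minimum. Next comes N4-H4 measuring 1.35 Å at the saddle, and the forecast of 1.20 Å for N4-H4 lay 0.15 Å too short. On the oxygen side there is O3-H4 measuring 1.00 Å at the end of the path. Its counterpart in the other picture is O3-H4 measuring 1.15 Å at the saddle point, and the guess of 1.30 Å for O3-H4 came out 0.15 Å too long. The potential was fitted to ωB97M-V/def2-TZVPD. The energy of the saddle point was lowered by three tenths of a kcal/mol, a correction fitted to DFT on like steps. Electronic energies hold no zero-point energy, and a hydrogen moves in this step. The drawing leaves out a hydrogen bond from a hydrogen on nitrogen of the substrate to O3, present at the start.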